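`CCO[C@H:4]1[CH2:2][CH:3]=[N:5]1>>CCO/[CH:4]=[N:5]/[CH:3]=[CH2:2]`

`Fc1ccc([C@@H:4]2[CH2:2][CH:3]=[N:5]2)cc1>>Fc1ccc(/[CH:4]=[N:5]/[CH:3]=[CH2:2])cc1`

Taken from left to right as drawn, the one reaction is a four-electron ring opening of a 1-azetine and so is the other.

In the ethoxy member and in the 4-fluorophenyl member alike, the reacting atoms are the same four: C2, C3, C4 and N5. On the left-hand side of each reaction they form a four-membered ring, made up of C2-C3, C3-N5, N5-C4 and C2-C4, with the double bond between C3 and N5. On the right-hand side the ring is gone, and the four atoms form an open chain in the sequence C4, N5, C3, C2. C2-C4 breaks. C3-N5 drops to a single bond. N5-C4 rises to a double bond, and C2-C3 rises to a double bond, which makes C2 a methylene end.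

The one group that is changed stands on C4, an atom whose bonds change, on both sides of each reaction. On the left-hand side C4 is a ring carbon bonded to C2 and N5; on the right-hand side it is the end of the chain, double-bonded to N5. The ethoxy member has its group joined to C4 through oxygen. The 4-fluorophenyl member has its group joined to C4 through a carbon of the benzene ring, with the fluorine at the para position of that ring.

A reaction energy is, for both members, the difference between the reactant and the product, each at its lowest located minimum, left-hand side subtracted from right-hand side; structures are not part of the comparison: reactants and products are the gas-phase ones in both media; reaction energies are ranked with their signs, the more negative being the lower, and not ranked at 1.0 kcal/mol or less apart; neither the kind of energy nor the level changes: each number is an electronic reaction energy at B3LYP-D3(BJ)/def2-SVP.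

In the gas phase, -20.9 kcal/mol is computed as the reaction energy of the ethoxy member, -16.2 kcal/mol as that of the 4-fluorophenyl member: a difference of 4.7 kcal/mol, and the ethoxy member lies lower.

For the reaction energy in a conductor-like polarizable continuum model of acetonitrile the calculation returns -19.9 kcal/mol for the ethoxy member and -15.3 kcal/mol for the 4-fluorophenyl member; the two differ by 4.6 kcal/mol, with the ethoxy member the lower.

The 4-fluorophenyl member's reaction energy less the ethoxy member's equals the energy of an exchange on paper, in which the 4-fluorophenyl member's reaction runs forwards and the ethoxy member's backwards.

Putting the conductor-like model of acetonitrile in place of the gas phase shifts the ethoxy member's reaction energy by +1.0 kcal/mol and the 4-fluorophenyl member's by +0.9 kcal/mol; the difference between the two changes by 0.1 kcal/mol, from +4.7 kcal/mol to +4.6 kcal/mol.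

For 313 pairs from 264 reactions of the class, by size, reaction energies shift by 0.9 kcal/mol in the median and differences change by 0.4 kcal/mol; eight in ten differences change by no more than 0.8 kcal/mol; a lower member is named in the gas phase in 232 pairs; in the conductor-like model of acetonitrile that member stays lower in 218, gives way in none, and the call is too close in 14; this pair is part of that count.

For one more pair from the class, estimate the difference in the conductor-like model of acetonitrile by the one in the gas phase; eight times out of ten the two lie within 0.8 kcal/mol; in 218 of the 232 ranked pairs the lower member stays the same; single reaction energies are shifted at least twice as much, 0.9 kcal/mol against 0.4 kcal/mol in the median; agreement between the two settings is counted; the accuracy of the continuum model is a separate matter.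

Carried over unchanged, this pair's difference would be off by 0.1 kcal/mol, within the 0.8 kcal/mol allowed; the ethoxy member stays the lower member, in the gas phase and in the conductor-like model of acetonitrile.

How often such an estimate holds was counted on some computed cases of the class; for further cases it may hold less often.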